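How high is the barrier of this step, when one saddle point can carry so many numbers?

Let us begin with the drawing, which shows `FC(F)(F)[C:3]([CH:9]=[CH2:5])=[CH2:1].O=[N+]([O-])/[CH:4]=[CH:6]/C(F)(F)F>>O=[N+]([O-])[C@H:4]1[CH2:5][CH:9]=[C:3](C(F)(F)F)[CH2:1][C@@H:6]1C(F)(F)F`. The first molecule has a trifluoromethyl group on C3, and C3 is bonded to both C1 and C9, while C5 stands at the far end beyond C9. The second molecule has a nitro group on C4 and a trifluoromethyl group on C6, and these two carbons are joined by the double bond. Two bonds form, C5-C4 and C1-C6, and a six-membered ring closes. C9-C3 rises to a double bond, while C5-C9, C3-C1 and C4-C6 each drop to a single bond.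

The step drawn here, read from left to right, is a Diels-Alder reaction.

The forecaster reasoned that the nitro and trifluoromethyl groups would make the dienophile strongly electron poor. It reasoned that the trifluoromethyl group on C3 would deactivate the diene, and it expected the frontier orbitals to pair less than ideally. The forecaster concluded that the barrier would be higher than for a hydrocarbon diene with the same partner. It expected two pi bonds to become two sigma bonds in a new ring. It judged that the fluorinated groups would change this little, and it expected an exothermic reaction.

Before any energy, note that energies are given in electronic energy at ωB97M-V/def2-TZVP//B3LYP-D3(BJ)/def2-SVP in the gas phase and a barrier is counted from the separated molecules, unless something else is named. The calculation places the saddle point at a barrier of 12.8 kcal/mol in electronic energy above the separated molecules at ωB97M-V/def2-TZVP//B3LYP-D3(BJ)/def2-SVP in the gas phase. The blind forecast of 21.5 kcal/mol for the barrier in electronic energy above the separated molecules at ωB97M-V/def2-TZVP//B3LYP-D3(BJ)/def2-SVP in the gas phase turned out 8.7 kcal/mol too high.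

Zero-point energy is the next kind, with a barrier of 14.4 kcal/mol in electronic energy with zero-point energy above the separated molecules at ωB97M-V/def2-TZVP//B3LYP-D3(BJ)/def2-SVP in the gas phase. Enthalpy comes then, with a barrier of 13.7 kcal/mol in enthalpy above the separated molecules at ωB97M-V/def2-TZVP//B3LYP-D3(BJ)/def2-SVP in the gas phase. The barrier, counted from the separated molecules, moves by 0.9 kcal/mol when enthalpy takes the place of electronic energy at B3LYP-D3(BJ)/def2-SVP in the gas phase: the two values count as about the same. Free energy brings a barrier of 28.5 kcal/mol in free energy (harmonic, 1 atm) above the separated molecules at ωB97M-V/def2-TZVP//B3LYP-D3(BJ)/def2-SVP in the gas phase. The barrier, counted from the separated molecules, rises by 15.7 kcal/mol when free energy (harmonic, 1 atm) takes the place of electronic energy at B3LYP-D3(BJ)/def2-SVP in the gas phase. The low-mode treatment brings a barrier of 29.3 kcal/mol in free energy (low modes after Grimme, 1 atm) above the separated molecules at ωB97M-V/def2-TZVP//B3LYP-D3(BJ)/def2-SVP in the gas phase.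

A standard state is the reference concentration at which each dissolved species is counted in a free energy. Changing that reference brings a barrier of 26.6 kcal/mol in free energy (harmonic, 1 M) above the separated molecules at ωB97M-V/def2-TZVP//B3LYP-D3(BJ)/def2-SVP in the gas phase. With the low-mode treatment on that reference, the climb comes out as a barrier of 27.4 kcal/mol in free energy (low modes after Grimme, 1 M) above the separated molecules at ωB97M-V/def2-TZVP//B3LYP-D3(BJ)/def2-SVP in the gas phase.

Now for where the step leads. The path ends in a -49.5 kcal/mol reaction energy in electronic energy between the minima at the two ends of the path at ωB97M-V/def2-TZVP//B3LYP-D3(BJ)/def2-SVP in the gas phase. The step also carries a -47.1 kcal/mol reaction energy in electronic energy between the minima at the two ends of the path at B3LYP-D3(BJ)/def2-SVP in the gas phase. The reaction delivers a -56.4 kcal/mol reaction energy in electronic energy between the separate, relaxed molecules of the two sides at ωB97M-V/def2-TZVP//B3LYP-D3(BJ)/def2-SVP in the gas phase. The blind forecast of -38.0 kcal/mol for the reaction energy in electronic energy between the separate, relaxed molecules of the two sides at ωB97M-V/def2-TZVP//B3LYP-D3(BJ)/def2-SVP in the gas phase turned out 18.4 kcal/mol too high.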